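Start with what you can read off the drawings. Here are the two molecules, with labels on the reacting atoms: `CC[N:1]=[N+:5]=[N-:4]` and `N#Cc1cccc([C:8]#[CH:2])c1`. In the azide, an ethyl group sits on N1, N5 stands in the middle of the nitrogen chain, and N4 is the terminal nitrogen, with no group on it. In the alkyne, C2 is the end that carries hydrogen, and C8 carries the aryl ring, which has a cyano group in the meta position.

What has to happen? Two bonds form, one at each end of the nitrogen chain, and a five-membered ring closes. How many ways can the ends pair up? Two. You can join N1 to C2 and N4 to C8, which puts the substituted carbon at the terminal nitrogen: `CC[N:1]=[N+:5]=[N-:4].N#Cc1cccc([C:8]#[CH:2])c1>>CC[n:1]1[n:5][n:4][c:8](-c2cccc(C#N)c2)[cH:2]1`. Or you can join N1 to C8 and N4 to C2, which puts the substituted carbon at the substituted nitrogen: `CC[N:1]=[N+:5]=[N-:4].N#Cc1cccc([C:8]#[CH:2])c1>>CC[n:1]1[n:5][n:4][cH:2][c:8]1-c1cccc(C#N)c1`.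

What would you guess from the structures alone? The forecaster mistakenly reasoned that N4 would carry the nucleophilic character of the azide and N1 the electrophilic character, though in an azide the substituted nitrogen is the nucleophilic end and the terminal nitrogen the electrophilic one. It expected the accepting orbital of the alkyne to sit mainly on C2. From its mistaken view of the azide, the forecaster argued that the electronic bias would pair N4 with C2 and N1 with C8. The forecaster judged that the cyano group would strengthen this bias only mildly. The forecaster argued that the ethyl group and the aryl ring would arrive side by side on that same path, and it expected a repulsion of the same order as the electronic bias. The forecaster expected that the two barriers would come out about the same, and it expected that the path with the substituted carbon at the terminal nitrogen would have the slightly lower one.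

Now the barriers themselves. The level is ωB97M-V/def2-TZVP//B3LYP-D3(BJ)/def2-SVP in the gas phase, the energies are given in electronic energy and a barrier is counted from the separated molecules, unless something else is named. The blind forecast that the two barriers would come out about the same does not hold: the barrier in electronic energy above the separated molecules at ωB97M-V/def2-TZVP//B3LYP-D3(BJ)/def2-SVP in the gas phase on the substituted carbon at substituted nitrogen path, 17.9 kcal/mol, is lower than that on the substituted carbon at terminal nitrogen path, 19.1 kcal/mol. The substituted carbon at substituted nitrogen path is favoured over the substituted carbon at terminal nitrogen path, of the paths computed.

How wide is the gap? The barrier in electronic energy above the separated molecules at ωB97M-V/def2-TZVP//B3LYP-D3(BJ)/def2-SVP in the gas phase of the substituted carbon at terminal nitrogen path lies 1.2 kcal/mol above that of the substituted carbon at substituted nitrogen path. The blind forecast of 0.7 kcal/mol for the gap between the two barriers in electronic energy above the separated molecules at ωB97M-V/def2-TZVP//B3LYP-D3(BJ)/def2-SVP in the gas phase came out 0.5 kcal/mol too small.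

Now walk up to the two saddle points. On each path the reacting atoms form a ring of five atoms there. How far have the new bonds come? The bond orders are of Wiberg's kind, in the IAO basis, at B3LYP-D3(BJ)/def2-SVP. The transition state is early in both paths.

Take the path that joins N1 to C2: N1-C2 stands at 24% of its change in bond order at the transition state of the substituted carbon at terminal nitrogen path, and N4-C8 stands at 19% of its change in bond order. At the transition state of the substituted carbon at terminal nitrogen path, N1-C2 and N4-C8 are about equally far along.

Then turn to the path that joins N1 to C8: N1-C8 stands at 20% of its change in bond order at the transition state of the substituted carbon at substituted nitrogen path, and N4-C2 stands at 24% of its change in bond order. At the transition state of the substituted carbon at substituted nitrogen path, N4-C2 and N1-C8 are about equally far along.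

Set the two saddle points side by side, and the two paths are about the same in the mean share of their change in bond order that the two forming bonds have made and the synchronicity, all at the transition state.

What about the products? The two rings differ in where the aryl ring stands: `CCn1cc(-c2cccc(C#N)c2)nn1` and `CCn1nncc1-c1cccc(C#N)c1`. The reaction energy in electronic energy between the separate, relaxed molecules of the two sides at ωB97M-V/def2-TZVP//B3LYP-D3(BJ)/def2-SVP in the gas phase on the substituted carbon at terminal nitrogen path, -77.2 kcal/mol, is lower than that on the substituted carbon at substituted nitrogen path, -74.3 kcal/mol.

One question remains: what do the barriers come to at the level that gave the geometries? The barrier in electronic energy above the separated molecules at B3LYP-D3(BJ)/def2-SVP in the gas phase on the substituted carbon at substituted nitrogen path, 12.3 kcal/mol, is lower than that on the substituted carbon at terminal nitrogen path, 13.7 kcal/mol.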